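A: The bonds to settle are those of `C[Si](C)(C)[C@@:7]1(C)[CH2:2][CH:4]=[N:9]1>>C[Si](C)(C)/[C:7](C)=[N:9]/[CH:4]=[CH2:2]`. C2-C7 breaks, and it is the one bond drawn as lost. No new bond joins two atoms that were apart.

B: And the bonds that stay in place?

A: C4-N9 drops to a single bond. C2-C4 rises to a double bond. N9-C7 rises to a double bond.

B: What does that do to the skeleton?

A: The reactant holds a four-membered ring, and the product is an open chain. In that chain the atoms run C2, C4, N9, C7. The methyl group and the trimethylsilyl group stand on C7 at both ends of the reaction.

B: Give me the class.

A: As drawn, from left to right, this step is a four-electron ring opening of a 1-azetine.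

B: Then my questions are these. How high is the saddle point between the ring and the chain? Does "the barrier" stay one number as further energy terms come in? Which way does each term move it?

A: The convention comes before any energy. Barriers are counted from the reactant at its lowest located minimum; unless something else is named they are given in electronic energy, in the gas phase, at ωB97M-V/def2-TZVP//B3LYP-D3(BJ)/def2-SVP.

B: And the figure on that convention?

A: The step faces a barrier in electronic energy above the reactant at its lowest located minimum at ωB97M-V/def2-TZVP//B3LYP-D3(BJ)/def2-SVP in the gas phase that comes to 41.1 kcal/mol.

B: That is the bare electronic energy. Which term comes on top of it?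

A: Zero-point energy is the vibrational energy that a molecule keeps even in its ground state. The next figure is a barrier in electronic energy with zero-point energy above the reactant at its lowest located minimum at ωB97M-V/def2-TZVP//B3LYP-D3(BJ)/def2-SVP in the gas phase that comes to 39.4 kcal/mol.

B: Enthalpy?

A: Enthalpy brings a barrier in enthalpy above the reactant at its lowest located minimum at ωB97M-V/def2-TZVP//B3LYP-D3(BJ)/def2-SVP in the gas phase that comes to 39.5 kcal/mol.

B: Now free energy, with every mode treated as harmonic.

A: Here the step shows a barrier in free energy (harmonic, 1 atm) above the reactant at its lowest located minimum at ωB97M-V/def2-TZVP//B3LYP-D3(BJ)/def2-SVP in the gas phase that comes to 39.1 kcal/mol.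

B: What happens when the low modes are handled differently?

A: The treatment after Grimme brings a barrier in free energy (low modes after Grimme, 1 atm) above the reactant at its lowest located minimum at ωB97M-V/def2-TZVP//B3LYP-D3(BJ)/def2-SVP in the gas phase that comes to 39.3 kcal/mol.

B: And the standard state?

A: Changing it, the harmonic treatment gives a barrier in free energy (harmonic, 1 M) above the reactant at its lowest located minimum at ωB97M-V/def2-TZVP//B3LYP-D3(BJ)/def2-SVP in the gas phase that comes to 39.1 kcal/mol. The counterpart after Grimme is a barrier in free energy (low modes after Grimme, 1 M) above the reactant at its lowest located minimum at ωB97M-V/def2-TZVP//B3LYP-D3(BJ)/def2-SVP in the gas phase that comes to 39.3 kcal/mol.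

B: Can the shifts be seen on their own, apart from the barriers?

A: Going from electronic energy to electronic energy with zero-point energy at B3LYP-D3(BJ)/def2-SVP in the gas phase lowers the barrier, counted from the reactant at its lowest located minimum, by 1.7 kcal/mol. For the free energy, going from electronic energy to free energy (harmonic, 1 atm) at B3LYP-D3(BJ)/def2-SVP in the gas phase lowers the barrier, counted from the reactant at its lowest located minimum, by 2.0 kcal/mol.

B: Where does the step lead, once the chain has formed?

A: The step has a -1.7 kcal/mol reaction energy in electronic energy between the minima at the two ends of the path at ωB97M-V/def2-TZVP//B3LYP-D3(BJ)/def2-SVP in the gas phase.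

B: It also has a -6.2 kcal/mol reaction energy in electronic energy between the minima at the two ends of the path at B3LYP-D3(BJ)/def2-SVP in the gas phase.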